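`[CuH:3]<-1<-2(<-[CH:1]([C@H](CCC(N3C[C@H](C(=O)OC)CCC3)=O)N)=[CH2:2]2)<-[P](C(C)C)(C(C)C)CC[P]1(C(C)C)C(C)C`

You asked what actually happens in this step, and the place to begin is what stays the same on both sides. The phosphorus chelate on Cu3 comes through untouched, and along the side chain the free amine, the amide and the saturated nitrogen ring with its methyl ester all stay as they were. Here is the step, with labels on the atoms that matter: `[CuH:3]<-1<-2(<-[CH:1]([C@H](CCC(N3C[C@H](C(=O)OC)CCC3)=O)N)=[CH2:2]2)<-[P](C(C)C)(C(C)C)CC[P]1(C(C)C)C(C)C>>[Cu:3]<-1(<-[P](C(C)C)(C(C)C)CC[P]1(C(C)C)C(C)C)[CH2:2][CH2:1][C@H](CCC(=O)N1CCC[C@H](C1)C(OC)=O)N`. In kind, the step is an insertion of an alkene into a copper-hydrogen bond that leaves copper on the end carbon. Now read the starting side at the metal. At the start Cu3 bears bis(diisopropylphosphino)ethane, with each phosphorus atom bonded to the copper and isopropyl groups on each phosphorus. Beside that chelate, Cu3 holds the hydride H3 and grips the alkene C1-C2 side-on. C2 is the terminal methylene, and C1 carries the side chain that ends in the amide, with the amine on the carbon bonded to C1. Which atoms move? In the drawing C1-H3 forms, and Cu3-H3 and Cu3-C1 break. Cu3-C2 remains on both sides of the step, as the copper's carbon partner at the finish. Coordinates and energies were computed with a neural network potential named OrbMol v2; the potential was trained to reproduce ωB97M-V/def2-TZVPD, and a small network, taught at that level on copper hydride insertions that leave copper on the inner carbon and on like steps at other metals, but on none that leave copper on the end carbon, corrected both geometries and energies. The drawing leaves some questions open. Which way round does the hydride add? The direction of addition was set by the drawing and not chosen by the calculation, and the direction with Cu3 on C1 is not part of this account. Does the hydride reach for the amide or the ester before the alkene? Whether the hydride would take another group of the molecule first was not examined. Which spin state do the points carry? All three points were treated with paired spins, as a singlet. Now take the shapes in order, starting with the copper and the atoms it is giving up. Cu3-H3 is 1.60 Å at the outset and 1.59 Å at the top, and Cu3-C1 goes from 2.20 Å at the outset to 2.11 Å at the top. Next comes the organic half of the step. C1-C2 goes from 1.36 Å at the outset to 1.42 Å at the top, and at the top C1-H3 measures 1.68 Å. That covers the outset and the top. Bond lengths at the end are not given, as too few were checked. Last come the energies. The scale is gas-phase electronic energy, from the first minimum. Getting from the outset to the top takes a climb of 10.0 kcal/mol to the saddle point. One initial conformer underlies the barrier. Counted from the start, the final form is 15.7 kcal/mol lower, and that leaves 25.7 kcal/mol for the reverse step. Zero-point energy is not part of the electronic energies, and a hydrogen moves in this step. One last note places this step in its cycle. The other steps of the cycle were not calculated.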